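`C=C(N)[N:5](C)[CH3:3]`

The nitrogen N5 carries two methyl groups and one alkene carbon, and C3 is the carbon of one of those methyl groups, as the drawn step shows: `C=C(N)[N:5](C)[CH3:3]>>C=C(N)[N@H+:5](C)[CH2-:3]`. The steps classed with this one are steps that start from one molecule, taken from two public data sets and computed anew; they share one pattern of bonds with it: a hydrogen-nitrogen bond forms and a carbon-hydrogen bond breaks. In the steps of one class the same bonds change and the same ones share an atom; the members have at most 9 non-hydrogen atoms. The reactant is a small neutral molecule of six non-hydrogen atoms. Its backbone is a terminal alkene: a methylene end doubly bonded to an inner carbon, and that inner carbon bears two nitrogens, a primary amino group and N5. N5 is a tertiary amine nitrogen, with three carbon neighbours and no hydrogen. Of the three hydrogens on C3, H3 is the one that shifts, and it starts two bonds away from N5. One molecule goes in, one molecule comes out, and no partner is drawn. The bond N5-H3 forms and C3-H3 breaks, with H3 passing from C3 to N5 in the same step. What is new in the product is the N-H bond on N5, which now bears a formal positive charge and four different groups. C3 now has two hydrogens and a formal negative charge. The two opposite charges sit on bonded atoms, and the molecule as a whole is neutral. Both barriers are electronic energies in the gas phase, counted from the minimum at the reactant end of the path, on geometries from B3LYP-D3(BJ)/def2-SVP. The barrier of this step: 84.7 kcal/mol at M06-2X/def2-TZVP; 84.1 kcal/mol at ωB97M-V/def2-TZVP; the move, -0.6 kcal/mol. Eight of ten of the 223 steps of its class computed alike show a move between -2.5 kcal/mol and 0.0 kcal/mol, with a median of -1.2 kcal/mol: this step lies inside that span. Here the allowance outweighs the class's median move, -1.2 kcal/mol; for a next step of this class computed alike, add the class's median to its barrier at M06-2X/def2-TZVP and allow 1.3 kcal/mol either way for the barrier at ωB97M-V/def2-TZVP: eight of ten or more of the counted steps lay inside. Taken as it is, this step's barrier at M06-2X/def2-TZVP misses the one at ωB97M-V/def2-TZVP by 0.6 kcal/mol; with the median added the sum reads 83.5 kcal/mol and misses by 0.6 kcal/mol: within the allowance. This step belongs to the 223 steps counted.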